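Note to self on this step, written so I can redo it from the drawing alone.

Start with the structures: `O=[N+]([O-])c1ccc([C:4]#[N+:5][O-:6])cc1.C[C:3](F)=[CH2:2]>>C[C@@:3]1(F)[C:4](c2ccc([N+](=O)[O-])cc2)=[N:5][O:6][CH2:2]1`. Now each side in turn. In `O=[N+]([O-])c1ccc([C:4]#[N+:5][O-:6])cc1`, C4 is the carbon of the triple bond to N5, and it carries a benzene ring with a nitro group at the opposite ring position. N5 has the formal plus charge and is bonded to O6, which has the formal minus charge. So the chain C4, N5, O6 has a reacting atom at each end. In `C[C:3](F)=[CH2:2]`, the double bond runs between C3 and C2. C3 carries a fluorine and a methyl group, and C2 is a bare methylene end with two hydrogens.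

Comparing the two sides, two bonds form: C4-C3 and O6-C2. C3-C2 drops to a single bond. C4-N5 is drawn triple on the left and double on the right. The product, `C[C@:3]1(F)[CH2:2][O:6][N:5]=[C:4]1c1ccc([N+](=O)[O-])cc1`, holds a five-membered ring with an oxygen and a nitrogen side by side, and that ring carries no formal charge. C3 keeps its fluorine and its methyl group and is drawn as a stereocentre, and C4 keeps the benzene ring.

The step drawn here, read from left to right, is a 1,3-dipolar cycloaddition of a nitrile oxide to an alkene.

Two things to pin down from here: where the transition state lies and how high it stands. Conventions for what comes next: bond orders are Wiberg bond orders in the IAO basis. The level is B3LYP-D3(BJ)/def2-SVP in the gas phase and the energies are given in electronic energy, unless something else is named; a barrier is counted from the complex of the two partners. Now the path itself. The path runs in one stage.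

Where does the transition state lie?

The transition state comes at 34% of the stretch of the path in which the bonds change.

How far have the bond changes come there?

Judged by how far the bond changes have come at the transition state, 30% on average (under 40% early, over 60% late), the transition state is early; the per cent of the stretch says where it lies on the way, which is another measure.

How high does it stand?

The saddle point sits at a barrier of 20.9 kcal/mol in electronic energy above the complex of the two partners at B3LYP-D3(BJ)/def2-SVP in the gas phase. Beside it stands a barrier of 24.0 kcal/mol in electronic energy above the complex of the two partners at ωB97M-V/def2-TZVP//B3LYP-D3(BJ)/def2-SVP in the gas phase.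

Next, look at C4 against C3 and at O6 against C2, the atoms of the two new bonds. 50% into the stretch of the path in which the bonds change, the electronic energy at B3LYP-D3(BJ)/def2-SVP in the gas phase stands at 17.6 kcal/mol above the complex of the two partners; C4-C3 is 2.03 Å long (bond order 0.53), O6-C2 is 2.12 Å long (0.44).

Same atoms again, C4 and O6 on the one side, C3 and C2 on the other. 99% into that stretch the energy stands at -24.1 kcal/mol; C4-C3 is 1.60 Å long (bond order 0.93), O6-C2 is 1.60 Å long (0.87). At 99% of that stretch the path is not yet at its end: the energy there lies 9.2 kcal/mol above the minimum at the product end of the path. The step has a reaction energy in electronic energy between the minima at the two ends of the path at B3LYP-D3(BJ)/def2-SVP in the gas phase that comes to -33.3 kcal/mol. B3LYP-D3(BJ)/def2-SVP puts this step's reaction energy too high: on the same geometries ωB97M-V/def2-TZVP gives -42.1 kcal/mol.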